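Notes to self on one swapped group. The benzyl member as drawn: `[CH:3]#[N+:5][CH2-:8].c1ccc(CC[C:9]#[CH:7])cc1>>c1ccc(CC[C:9]2=[CH:7][CH2:8][N:5]=[CH:3]2)cc1`. The (trimethylsilyl)methyl member, with the other alkyne: `[CH:3]#[N+:5][CH2-:8].C[Si](C)(C)CC[C:9]#[CH:7]>>C[Si](C)(C)CC[C:9]1=[CH:7][CH2:8][N:5]=[CH:3]1`. The partner `[CH:3]#[N+:5][CH2-:8]` is identical in both, and C3 and C8 are its two reacting ends. On the alkyne, C7 carries only its hydrogen. C9 carries a methylene, and that methylene carries the varied group: the benzyl group in `[CH:7]#[C:9]CCc1ccccc1`, the (trimethylsilyl)methyl group in `[CH:7]#[C:9]CC[Si](C)(C)C`. C3-C9 and C8-C7 form in both reactions. The product ring has five members in each case, as in `[CH:3]1=[N:5][CH2:8][CH:7]=[C:9]1CCc1ccccc1`. The varied group stands on neither reacting carbon of the alkyne, and one methylene separates it from C9.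

From these structures the forecaster reasoned that the effect of the phenyl ring or the silicon would have to travel through two saturated carbons and fade on the way. It thought that the dipole would meet a plain alkyl-substituted alkyne in both members. In the forecaster's view a slight electron pull from the phenyl ring and a weak contact of that ring with the dipole would help the benzyl member a little. The forecaster concluded that the two barriers would be the same within tolerance, with the benzyl member fractionally lower.

Energies are given in electronic energy at ωB97M-V/def2-TZVP//B3LYP-D3(BJ)/def2-SVP in the gas phase, unless something else is named, and a barrier is counted from the separated molecules. As for the two barriers, the blind forecast that the two barriers would come out about the same does not hold: the barrier in electronic energy above the separated molecules at ωB97M-V/def2-TZVP//B3LYP-D3(BJ)/def2-SVP in the gas phase for the (trimethylsilyl)methyl member, 9.5 kcal/mol, is higher than that for the benzyl member, 8.0 kcal/mol. The blind forecast of 0.4 kcal/mol for the gap between the two barriers in electronic energy above the separated molecules at ωB97M-V/def2-TZVP//B3LYP-D3(BJ)/def2-SVP in the gas phase came out 1.1 kcal/mol too small. With the benzyl group swapped for the (trimethylsilyl)methyl group, the barrier in electronic energy above the separated molecules at ωB97M-V/def2-TZVP//B3LYP-D3(BJ)/def2-SVP in the gas phase of the (trimethylsilyl)methyl member lies 1.5 kcal/mol above that of the benzyl member.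

Now the two saddle points, bond by bond. By bond order is meant the Wiberg bond order in the IAO basis, by charge the IAO charge, at B3LYP-D3(BJ)/def2-SVP. The transition state is early in both members. Start with C3-C9, at the carbon that carries the chain: C3-C9 at the transition state of the benzyl member, 2.42 Å, is shorter than that bond at the transition state of the (trimethylsilyl)methyl member, 2.46 Å. Then the other end of the alkyne, C8-C7: C8-C7 at the transition state of the benzyl member, 2.47 Å, is longer than that bond at the transition state of the (trimethylsilyl)methyl member, 2.43 Å. Inside the benzyl member, C8-C7 at the transition state of the benzyl member, 2.47 Å, is longer than C3-C9, 2.42 Å. As for progress, at the transition state of the benzyl member, C8-C7 and C3-C9 are about equally far along, and C8-C7 and C3-C9 are about equally far along at the transition state of the (trimethylsilyl)methyl member.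

Moving to the partner molecule, the charge on C3 at the transition state of the benzyl member, -0.11 e, is more positive than that at the transition state of the (trimethylsilyl)methyl member, -0.14 e. For the remaining carbons, the two members are about the same in the charge on C8, the charge on C9 and the charge on C7, all at the transition state. Where the step ends, the reaction energy in electronic energy between the separate, relaxed molecules of the two sides at ωB97M-V/def2-TZVP//B3LYP-D3(BJ)/def2-SVP in the gas phase for the (trimethylsilyl)methyl member, -94.1 kcal/mol, is higher than that for the benzyl member, -95.5 kcal/mol. One check remains, from the level that made the geometries: the barrier in electronic energy above the separated molecules at B3LYP-D3(BJ)/def2-SVP in the gas phase for the benzyl member, 5.4 kcal/mol, is lower than that for the (trimethylsilyl)methyl member, 7.4 kcal/mol.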